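Bonds to settle, by label, in `C=[C:2](C)[C:4](=O)[NH:7][C:1](=O)O>>C=[C:2](C)[C:1](=O)O.O=[C:4]=[NH:7]`: C1-C2, C4-C2, N7-C1 and N7-C4. A class here gathers steps in which the same bonds change; in this step a carbon-carbon bond forms, a carbon-carbon bond breaks, a carbon-nitrogen bond breaks and a carbon-nitrogen single bond becomes a double bond; its fellow members are steps that start from one molecule, from two public data sets, recomputed here. Of a structure only the changing bonds, and which of them have an atom in common, decide on membership; 10 non-hydrogen atoms is the largest member's size.

The reactant is a single open-chain molecule, a carbamic acid whose nitrogen carries a methacryloyl group. N7 bears one hydrogen and links two carbonyl carbons. On one side stands C4, which bears a doubly bonded oxygen and is joined to C2. On the other stands C1, the carbon of the acid group, which bears a doubly bonded oxygen and a hydroxyl group. C2 is an alkene carbon: besides C4 it carries a methyl group and a double bond to a terminal methylene. C4 and N7 stand between C2 and C1 in the chain. C1-C2 forms, C4-C2 breaks, N7-C1 breaks, and N7-C4 rises to a double bond. At the saddle point C1, C2, C4 and N7 form a ring of four atoms. What is new in the products: methacrylic acid `C=[C:2](C)[C:1](=O)O`, its acid carbon C1 now on C2, and isocyanic acid `[NH:7]=[C:4]=O`, a separate small molecule with C4 in the middle, its oxygen at one end and N7 with its hydrogen at the other.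

Both barriers count from the minimum at the reactant end of the path, at B3LYP-D3(BJ)/def2-SVP in the gas phase, with geometries and harmonic frequencies of that level; in this class one molecule passes through the saddle point. At absolute zero the vibrations still hold energy, the zero-point energy; its change up to the saddle point corrects the electronic barrier. This step's barrier goes from 81.3 kcal/mol in electronic energy to 77.6 kcal/mol with zero-point energy: by -3.7 kcal/mol. 151 steps of the class are counted: their median correction is -3.2 kcal/mol, and four of five run from -4.2 kcal/mol to -2.4 kcal/mol; this step's correction lies inside that range. For a further step of the class: its electronic barrier less 3.2 kcal/mol, margin 1.0 kcal/mol: enough in at least four of five counted steps. Tried on this step: 81.3 kcal/mol with 3.2 kcal/mol taken off comes to 78.1 kcal/mol; the calculation gives 77.6 kcal/mol: 0.5 kcal/mol off, inside the margin.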